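`O=[C:9]1[CH2:6][C@@:2](C2CC2)(C(F)(F)F)[O:5]1`

Four-membered lactone ring, atoms C9, C6, C2 and O5. C9 is the carbonyl carbon, C6 is a methylene, and C2 is bonded to the ring oxygen O5 and carries both the cyclopropyl group and the trifluoromethyl group. The reaction as drawn: `O=[C:9]1[CH2:6][C@@:2](C2CC2)(C(F)(F)F)[O:5]1>>O=[C:9]=[CH2:6].FC(F)(F)[C:2](C1CC1)=[O:5]`. As drawn, from left to right, this step is a [2+2] cycloreversion of a beta-lactone to a ketene and a carbonyl compound. Reading off the drawing: C6-C2 breaks, O5-C9 breaks, C6-C9 rises to a double bond and C2-O5 rises to a double bond. Nothing forms between the two fragments.

The forecaster expected the step to run uphill, because ketene plus ketone should be less stable than the lactone. It reasoned that opening the four-membered ring should help, but that two single bonds would only be traded for two pi bonds, one of them in a weak and reactive ketene. The forecaster thought the cyclopropyl group would stabilise the new carbonyl and the trifluoromethyl group would destabilise it, and it concluded that the two should roughly offset. For the climb, the forecaster pictured a polarized transition state. The forecaster expected the same two groups to cancel in part, and it expected the barrier to stand above the reaction energy.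

The level is ωB97M-V/def2-TZVP//B3LYP-D3(BJ)/def2-SVP in the gas phase and the energies are given in electronic energy, unless something else is named; a barrier is counted from the reactant at its lowest located minimum. The calculation finds a barrier of 56.2 kcal/mol in electronic energy above the reactant at its lowest located minimum at ωB97M-V/def2-TZVP//B3LYP-D3(BJ)/def2-SVP in the gas phase. The blind forecast of 52.0 kcal/mol for the barrier in electronic energy above the reactant at its lowest located minimum at ωB97M-V/def2-TZVP//B3LYP-D3(BJ)/def2-SVP in the gas phase came out 4.2 kcal/mol too low.

Now walk through the kinds of energy, one rung at a time. Zero-point energy is the vibrational energy a molecule keeps even in its lowest vibrational state. With that term the climb comes out as a barrier of 53.1 kcal/mol in electronic energy with zero-point energy above the reactant at its lowest located minimum at ωB97M-V/def2-TZVP//B3LYP-D3(BJ)/def2-SVP in the gas phase. One rung on stands a barrier of 53.6 kcal/mol in enthalpy above the reactant at its lowest located minimum at ωB97M-V/def2-TZVP//B3LYP-D3(BJ)/def2-SVP in the gas phase. The next rung has a barrier of 52.7 kcal/mol in free energy (harmonic, 1 atm) above the reactant at its lowest located minimum at ωB97M-V/def2-TZVP//B3LYP-D3(BJ)/def2-SVP in the gas phase. Then the treatment of the low modes changes, and the saddle point sits at a barrier of 52.6 kcal/mol in free energy (low modes after Grimme, 1 atm) above the reactant at its lowest located minimum at ωB97M-V/def2-TZVP//B3LYP-D3(BJ)/def2-SVP in the gas phase. For the standard state, the two entries are a barrier of 52.7 kcal/mol in free energy (harmonic, 1 M) above the reactant at its lowest located minimum at ωB97M-V/def2-TZVP//B3LYP-D3(BJ)/def2-SVP in the gas phase and a barrier of 52.6 kcal/mol in free energy (low modes after Grimme, 1 M) above the reactant at its lowest located minimum at ωB97M-V/def2-TZVP//B3LYP-D3(BJ)/def2-SVP in the gas phase.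

Next question: where does the count start? The minimum at the reactant end of the path is a starting point of its own. Here the calculation has a barrier of 56.2 kcal/mol in electronic energy above the minimum at the reactant end of the path at ωB97M-V/def2-TZVP//B3LYP-D3(BJ)/def2-SVP in the gas phase.

Last, where the step leads: to the ketene and the ketone. The path closes with a 29.0 kcal/mol reaction energy in electronic energy between the minima at the two ends of the path at ωB97M-V/def2-TZVP//B3LYP-D3(BJ)/def2-SVP in the gas phase. Beside it stands a 27.1 kcal/mol reaction energy in electronic energy between the minima at the two ends of the path at B3LYP-D3(BJ)/def2-SVP in the gas phase. The final figure is a 31.5 kcal/mol reaction energy in electronic energy between the separate, relaxed molecules of the two sides at ωB97M-V/def2-TZVP//B3LYP-D3(BJ)/def2-SVP in the gas phase. The blind forecast of 21.0 kcal/mol for the reaction energy in electronic energy between the separate, relaxed molecules of the two sides at ωB97M-V/def2-TZVP//B3LYP-D3(BJ)/def2-SVP in the gas phase came out 10.5 kcal/mol too low.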